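The discussion opens at the reactant end of the path, with two molecules as drawn. Taken as drawn, the reaction joins `COC(=O)[C:4]#[N+:2][N-:7]C` and `COC(=O)[C:9]#[N:3]` to give `COC(=O)[c:4]1[n:2][n:7](C)[c:9](C(=O)OC)[n:3]1`. As drawn, from left to right, this step is a 1,3-dipolar cycloaddition of a nitrile imine to a nitrile.

In the molecule with formal charges, three atoms stand in a chain: C4 is triple-bonded to N2, which bears the positive charge, and N2 is singly bonded to N7, which bears the negative charge and the methyl group. C4 itself carries an ester group. In the other molecule C9 carries the second ester group and is triple-bonded to N3. Nothing in the drawing yet joins C4 to N3 or N7 to C9.

The product carries a five-membered ring of three nitrogen atoms and two carbon atoms, with an ester group on each ring carbon and the methyl group on one ring nitrogen. Reading round that ring gives C4, N2, N7, C9, N3 and back to C4. Two bonds must form to close it: C4-N3 and N7-C9. The two triple bonds of the drawing, C4-N2 and N3-C9, both become ring bonds. The drawing leaves open where on the path the transition state lies, how high it stands, and how far the forming bonds have come there.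

Two conventions apply. Throughout, the level is B3LYP-D3(BJ)/def2-SVP in the gas phase and the energies are given in electronic energy, unless something else is named; a barrier is counted from the complex of the two partners. Bond orders are Wiberg bond orders in the IAO basis and charges are IAO charges.

Where, then, does the transition state lie? The transition state comes at 30% of the stretch of the path in which the bonds change. The atom pairs to look at there are C4 with N3 and N7 with C9. 30% into the stretch of the path in which the bonds change, the electronic energy at B3LYP-D3(BJ)/def2-SVP in the gas phase stands at 11.9 kcal/mol above the complex of the two partners; C4-N3 is 2.11 Å long (bond order 0.28), N7-C9 is 2.30 Å long (0.18).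

How high is the barrier? The calculation gives an 11.9 kcal/mol barrier in electronic energy above the complex of the two partners at B3LYP-D3(BJ)/def2-SVP in the gas phase. Beside it stands a 14.1 kcal/mol barrier in electronic energy above the complex of the two partners at ωB97M-V/def2-TZVP//B3LYP-D3(BJ)/def2-SVP in the gas phase.

How far, in bond order, have the forming bonds come at the transition state? The two forming bonds have made 18% of their change in bond order at the transition state, on average: by that measure (under 40% early, over 60% late) it is early; where it lies on the way, in per cent of the stretch, is another measure. The path has a single stage.

The bonds to look at next are again C4-N3 and N7-C9. 98% into the stretch of the path in which the bonds change, the electronic energy at B3LYP-D3(BJ)/def2-SVP in the gas phase stands at 57.9 kcal/mol below the complex of the two partners; C4-N3 is 1.40 Å long (bond order 1.25), N7-C9 is 1.44 Å long (1.18). At 98% of that stretch the path is not yet at its end: the energy there lies 22.3 kcal/mol above the minimum at the product end of the path. In the calculation the step has a reaction energy of -80.2 kcal/mol in electronic energy between the minima at the two ends of the path at B3LYP-D3(BJ)/def2-SVP in the gas phase.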